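`CCC[C:8]#[N+:5][S-:9].C1COC([C:3]#[N:4])O1`

Study notes, one reaction in four versions. The fixed partner is `CCC[C:8]#[N+:5][S-:9]`: a propyl chain on C8, C8 triple-bonded to N5, and N5 bonded to S9, with a positive formal charge on N5 and a negative one on S9. The varied partner is a nitrile, C3 triple-bonded to N4, and the group that changes sits directly on C3, one bond away from a reacting atom.

Written out for the 1,3-dioxolan-2-yl member, the reaction is `CCC[C:8]#[N+:5][S-:9].C1COC([C:3]#[N:4])O1>>CCC[c:8]1[n:5][s:9][c:3](C2OCCO2)[n:4]1`. Two bonds form, C8-N4 and S9-C3. The product `CCC[c:8]1[n:5][s:9][c:3](C2OCCO2)[n:4]1` holds a five-membered ring with one sulfur and two nitrogens in it, and the other three members give that ring with their own group in place. Only the group on C3 changes from member to member.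

As drawn, the members come in two pairs. In `[N:4]#[C:3]c1cccc(Cl)c1` and `[N:4]#[C:3]c1cc(F)cc(F)c1`, C3 is bonded to a benzene ring: one chlorine in the 3-chlorophenyl member, two fluorines in the 3,5-difluorophenyl member, each halogen meta to the ring carbon bonded to C3. In `[N:4]#[C:3]C(F)(F)F` and `[N:4]#[C:3]C1OCCO1`, C3 is bonded to a saturated carbon: that carbon bears three fluorines in the trifluoromethyl member, and two ring oxygens and one hydrogen in the 1,3-dioxolan-2-yl member.

What is open: how high is the barrier in each member, how far apart do the members lie, and which other quantity goes along with the barrier?

One note on the energies: what follows is electronic energy at ωB97M-V/def2-TZVP on geometries from B3LYP-D3(BJ)/def2-SVP in the gas phase, with each barrier counted from the separated molecules, wherever nothing else is named. How high, then? Across the four nitriles, in rising order of the barrier in electronic energy above the separated molecules at ωB97M-V/def2-TZVP//B3LYP-D3(BJ)/def2-SVP in the gas phase: the trifluoromethyl member, 0.4 kcal/mol; the 1,3-dioxolan-2-yl member, 4.3 kcal/mol; the 3-chlorophenyl member, 6.1 kcal/mol, and the 3,5-difluorophenyl member, 6.5 kcal/mol, about the same. The series spans a range of 6.1 kcal/mol between the lowest and the highest value of the barrier in electronic energy above the separated molecules at ωB97M-V/def2-TZVP//B3LYP-D3(BJ)/def2-SVP in the gas phase in the series.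

First quantity to set beside that: the energy of the whole reaction, from the two partners to the ring. In rising order of the reaction energy in electronic energy between the separate, relaxed molecules of the two sides at ωB97M-V/def2-TZVP//B3LYP-D3(BJ)/def2-SVP in the gas phase: the trifluoromethyl member, -64.4 kcal/mol; the 1,3-dioxolan-2-yl member, -58.8 kcal/mol, and the 3,5-difluorophenyl member, -58.4 kcal/mol, and the 3-chlorophenyl member, -57.8 kcal/mol, about the same.

Now the transition state itself. Bond orders are Wiberg bond orders in the IAO basis and charges are IAO charges, at B3LYP-D3(BJ)/def2-SVP. How far have the two new bonds come there? The transition state is early in all four members. On average the two forming bonds stand at 20% of their change in bond order at the transition state of the trifluoromethyl member, and on average the two forming bonds stand at 22% of their change in bond order at the transition state of the 1,3-dioxolan-2-yl member. On average the two forming bonds stand at 22% of their change in bond order at the transition state of the 3-chlorophenyl member, and on average the two forming bonds stand at 23% of their change in bond order at the transition state of the 3,5-difluorophenyl member.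

How evenly do C8-N4 and S9-C3 change in each member? In rising order of the synchronicity at the transition state: the trifluoromethyl member, 0.82; the 1,3-dioxolan-2-yl member, 0.89; the 3,5-difluorophenyl member, 0.99, and the 3-chlorophenyl member, 1.00, about the same. For the two members with a benzene ring on C3, at the transition state of the 3-chlorophenyl member, C8-N4 and S9-C3 are about equally far along, and at the transition state of the 3,5-difluorophenyl member, S9-C3 and C8-N4 are about equally far along.

Charges come next, one atom at a time, starting with the sulfur end of the S9-C3 bond. In rising order of the charge on S9 at the transition state: the 3-chlorophenyl member, -0.06 e, and the 3,5-difluorophenyl member, -0.04 e, about the same; the 1,3-dioxolan-2-yl member, -0.01 e; the trifluoromethyl member, 0.02 e. Does the charge on S9 go along with the barrier here? Among the four members, in every pair that differs in both, the lower barrier in electronic energy above the separated molecules at ωB97M-V/def2-TZVP//B3LYP-D3(BJ)/def2-SVP in the gas phase goes with the more positive charge on S9 at the transition state.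

On to C3, the atom that carries the varied group. In rising order of the charge on C3 at the transition state: the trifluoromethyl member, 0.04 e, and the 1,3-dioxolan-2-yl member, 0.06 e, about the same; the 3,5-difluorophenyl member, 0.12 e, and the 3-chlorophenyl member, 0.12 e, about the same. Does the charge on C3 go along with the barrier here? Among the four members, in every pair that differs in both, the lower barrier in electronic energy above the separated molecules at ωB97M-V/def2-TZVP//B3LYP-D3(BJ)/def2-SVP in the gas phase goes with the less positive charge on C3 at the transition state; in one further pair the barrier differs though that charge does not.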